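Take the step as drawn: `CC[C:3]#[N+:8][O-:1].CCS(=O)(=O)[C:2]#[N:7]>>CCS(=O)(=O)[c:2]1[o:1][n:8][c:3](CC)[n:7]1`. On the left, an ethyl group sits on C3, which is triple-bonded to N8, and N8 carries the oxygen O1, with a formal plus on N8 and a formal minus on O1. In the other molecule, an ethylsulfonyl group sits on C2, which is triple-bonded to N7. Two new bonds form, C3-N7 and O1-C2. The product has a five-membered ring of C2, O1, N8, C3 and N7, with the ethyl group still on C3 and the sulfonyl group still on C2.

As drawn, from left to right, this step is a 1,3-dipolar cycloaddition of a nitrile oxide to a cyano group.

At the saddle point the reacting atoms form a ring of five atoms. That saddle point and the minima on both sides were optimised at B3LYP-D3(BJ)/def2-SVP, and every other level here is a single point on those geometries. When I plan a route around a barrier, I want to know which level it came from. How high is the barrier for this step? How far does the number differ from level to level? And what is the reaction energy?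

Unless the sentence names something else, read every energy as electronic energy at B3LYP-D3(BJ)/def2-SVP in the gas phase and every barrier as measured from the separated molecules. The geometry's own level comes first, with a barrier of 3.5 kcal/mol in electronic energy above the separated molecules at B3LYP-D3(BJ)/def2-SVP in the gas phase. Dropping the dispersion term leaves a barrier of 9.2 kcal/mol in electronic energy above the separated molecules at B3LYP/def2-SVP//B3LYP-D3(BJ)/def2-SVP in the gas phase. Keeping the dispersion term and swapping the basis set gives a barrier of 2.5 kcal/mol in electronic energy above the separated molecules at B3LYP-D3(BJ)/6-31G(d)//B3LYP-D3(BJ)/def2-SVP in the gas phase. Next stands a barrier of 6.9 kcal/mol in electronic energy above the separated molecules at M06-2X/6-31G(d)//B3LYP-D3(BJ)/def2-SVP in the gas phase. Another single point yields a barrier of 8.6 kcal/mol in electronic energy above the separated molecules at ωB97X-D/6-311+G(d,p)//B3LYP-D3(BJ)/def2-SVP in the gas phase. The final one yields a barrier of 11.3 kcal/mol in electronic energy above the separated molecules at ωB97X-D/def2-TZVP//B3LYP-D3(BJ)/def2-SVP in the gas phase.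

Now the reaction energies, in the same order of levels. The geometry's own level has a reaction energy of -59.6 kcal/mol in electronic energy between the separate, relaxed molecules of the two sides at B3LYP-D3(BJ)/def2-SVP in the gas phase. Dropping the dispersion term leaves a reaction energy of -54.3 kcal/mol in electronic energy between the separate, relaxed molecules of the two sides at B3LYP/def2-SVP//B3LYP-D3(BJ)/def2-SVP in the gas phase. The swapped basis set gives a reaction energy of -62.3 kcal/mol in electronic energy between the separate, relaxed molecules of the two sides at B3LYP-D3(BJ)/6-31G(d)//B3LYP-D3(BJ)/def2-SVP in the gas phase. Next stands a reaction energy of -66.4 kcal/mol in electronic energy between the separate, relaxed molecules of the two sides at M06-2X/6-31G(d)//B3LYP-D3(BJ)/def2-SVP in the gas phase. Another single point yields a reaction energy of -61.6 kcal/mol in electronic energy between the separate, relaxed molecules of the two sides at ωB97X-D/6-311+G(d,p)//B3LYP-D3(BJ)/def2-SVP in the gas phase. The final one yields a reaction energy of -59.8 kcal/mol in electronic energy between the separate, relaxed molecules of the two sides at ωB97X-D/def2-TZVP//B3LYP-D3(BJ)/def2-SVP in the gas phase.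

How far does each barrier stand from the one at the geometry's own level? Taking the dispersion term by itself, at B3LYP-D3(BJ)/def2-SVP, in electronic energy, the D3(BJ) dispersion term lowers the barrier, counted from the separated molecules, by 5.7 kcal/mol. For the swapped basis set, set against B3LYP-D3(BJ)/def2-SVP, B3LYP-D3(BJ)/6-31G(d)//B3LYP-D3(BJ)/def2-SVP moves the barrier, counted from the separated molecules, by 1.0 kcal/mol: the two values count as about the same; both barriers are in electronic energy in the gas phase. Turning to the next single point, set against B3LYP-D3(BJ)/def2-SVP, M06-2X/6-31G(d)//B3LYP-D3(BJ)/def2-SVP raises the barrier, counted from the separated molecules, by 3.4 kcal/mol; both barriers are in electronic energy in the gas phase. After that, set against B3LYP-D3(BJ)/def2-SVP, ωB97X-D/6-311+G(d,p)//B3LYP-D3(BJ)/def2-SVP raises the barrier, counted from the separated molecules, by 5.1 kcal/mol; both barriers are in electronic energy in the gas phase. And for the final one, set against B3LYP-D3(BJ)/def2-SVP, ωB97X-D/def2-TZVP//B3LYP-D3(BJ)/def2-SVP raises the barrier, counted from the separated molecules, by 7.8 kcal/mol; both barriers are in electronic energy in the gas phase.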